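`COC[C@@:3]1(F)[CH:7]=[CH:1][C:2]1=O`

C3 carries a fluorine atom and a methoxymethyl group, and right next to it sits C2, a carbonyl carbon. The step as drawn: `COC[C@@:3]1(F)[CH:7]=[CH:1][C:2]1=O>>COC/[C:3](F)=[CH:7]\[CH:1]=[C:2]=O`. The step drawn here, read from left to right, is an electrocyclic ring opening of a cyclobutenone to a vinylketene.

Reactant first, `COC[C@@:3]1(F)[CH:7]=[CH:1][C:2]1=O`. The ring has four atoms, in the order C3, C7, C1, C2, with C2 bonded back to C3. C3 has four single bonds: to C2, to C7, to fluorine and to the methylene carbon of the side chain, and the drawing gives it a defined configuration. From that methylene the chain runs through an ether oxygen to a methyl group. C7 and C1 are the two alkene carbons of the ring, each with one hydrogen. C2 bears the carbonyl oxygen and has C1 and C3 as its carbon neighbours.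

All the bond changes lie among these four ring carbons; the side chain, the fluorine and the two hydrogens stay as they are. C2-C3 breaks, and it is the one bond broken. No bond forms between atoms that were apart. C7-C3 rises to a double bond, C2-C1 rises to a double bond, and C1-C7 drops to a single bond.

That gives `COC/[C:3](F)=[CH:7]\[CH:1]=[C:2]=O`, an open chain and an isomer of the reactant. C3 now bears fluorine, the methoxymethyl group and its double bond to C7, and its defined configuration has gone; the drawing instead places the methoxymethyl group and C1 on the same side of that double bond. C2 now has two neighbours, C1 and the oxygen, each joined by a double bond, and this is the ketene carbon. C1 and C7 each still carry their hydrogen.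

B3LYP-D3(BJ)/def2-SVP for energies, geometries and harmonic frequencies alike, an ideal gas at 298.15 K and 1 atm; in this class one molecule passes through the saddle point, and barriers count from the reactant at its lowest located minimum. The Gibbs free energy of activation is the electronic barrier plus the changes in zero-point energy and thermal enthalpy, plus the entropy term, which is minus the temperature times the change in entropy. A correction of -1.3 kcal/mol leads from 24.5 kcal/mol in electronic energy to 23.2 kcal/mol in free energy. In the 606 reactions counted for this class the median correction is -1.8 kcal/mol, four in five from -2.4 kcal/mol to -1.3 kcal/mol; here it lies at the upper end of that range. Taking 1.8 kcal/mol off the electronic barrier of each of these reactions gave the one in free energy to within 0.6 kcal/mol in at least four cases in five: the margin to keep. Here: 24.5 kcal/mol less 1.8 kcal/mol leaves 22.7 kcal/mol, against 23.2 kcal/mol computed: 0.5 kcal/mol apart, inside the margin.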